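`[Pd+:5]([c:6]1cc(C(F)(F)F)nn1Cc1cc(=O)n2c(cc(OC)cc2n1)[C@@H]1C[C@H]1C#N)(<-[P:3](C)(C)C)<-[OH:2][B-:1](O)(O)[c:4]1ccc(cc1)F`

What stays the same on both sides: Pd5 keeps C6 of the pyrazole ring, which carries a trifluoromethyl group and, through a methylene link on its neighbouring nitrogen, a fused bicyclic ring system with a methoxy group and a cyano-substituted cyclopropane. P3 and O2 also stay on Pd5, and O2 stays on B1. Here is the step: `[Pd+:5]([c:6]1cc(C(F)(F)F)nn1Cc1cc(=O)n2c(cc(OC)cc2n1)[C@@H]1C[C@H]1C#N)(<-[P:3](C)(C)C)<-[OH:2][B-:1](O)(O)[c:4]1ccc(cc1)F>>[Pd:5]([c:4]1ccc(F)cc1)([c:6]1n(Cc2nc3n(c(cc(OC)c3)[C@@H]3C[C@H]3C#N)c(=O)c2)nc(C(F)(F)F)c1)(<-[OH:2][B:1](O)O)<-[P:3](C)(C)C`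

The step is the transmetalation of an aryl boronate to palladium. In the drawing of the start, Pd5 carries C6, P3 and O2, while B1 carries its hydroxy oxygens and the fluorophenyl ring through C4, with the fluorine para to C4. The drawing leaves it out, but C4 bridges B1 and Pd5 from the start. P3 belongs to trimethylphosphine. Both energies and geometries are those of the neural network potential OrbMol v2.

The forecaster read the start as a cationic palladium centre holding an anionic aryl borate through O2, and judged the ring of Pd5, O2, B1 and C4 already preorganised. In that picture little reorganisation was needed, as C4 had only to slide from B1 to Pd5 while B1 relaxed from tetrahedral to trigonal. The forecaster took the strong donor P3 opposite C4 as a mild drag on the incoming bond, but counted the open site, the electron-rich C4-B1 bond and the electron-poor pyrazolyl group at C6 in favour, and dismissed the fluorine as minor. A borate this nucleophilic, the forecaster reasoned, faced a modest barrier, lower than a neutral boronic acid met. The forecaster placed the saddle point early to central, with the contact between Pd5 and C4 only a little above its final length, as it began short, and with C4-B1 moderately stretched. Finally the forecaster judged the step clearly downhill, as charge separation collapsed in the gas phase and a strong bond from palladium to the aryl formed, a gain only partly offset by the weak oxygen donor and the two aryl groups sharing the metal.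

Now the calculation. The potential approximates ωB97M-V in def2-TZVPD. The bond Pd5-C4 is completed, and C4-B1 is lost. Gas-phase electronic energy is meant, counted from the starting minimum. The path passes through a saddle point 13.1 kcal/mol above the start. The path was traced from one initial conformer. The guess for the barrier, 9.0 kcal/mol, proved 4.1 kcal/mol too low. The step ends 1.2 kcal/mol above its start. The end minimum faces a barrier of 11.9 kcal/mol for the way back. The guess for end minus start, -18.0 kcal/mol, was 19.2 kcal/mol too low.

On to the geometry, starting with the reacting carbon. Pd5-C4 goes from 2.34 Å through 2.15 Å at the saddle point to 2.04 Å. The guess for the forming bond at the saddle point, 2.20 Å, came out 0.05 Å too long. At the start C4-B1 is 1.65 Å, at the saddle point 2.05 Å. The guess of 1.85 Å for the breaking bond at the saddle point was 0.20 Å too short. B1-O2 moves from 1.55 Å at the start to 1.47 Å at the transition state and to 1.39 Å at the end, and at the start the total of the angles between the oxygens at B1 is 328°, at the saddle point 342°, at the end 360°. Pd5-P3 goes from 2.22 Å at the start to 2.29 Å at the saddle and to 2.36 Å at the end, while Pd5-O2 is 2.12 Å at the start and 2.13 Å in the transition state. At the saddle point the four atoms on Pd5 pair off, C4 across from P3 and O2 across from C6, and the angle P3-Pd5-C4 is 168° at the saddle point and 168° at the end. No further arrangement of the groups round palladium was computed.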